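On the board we have `c1cc(c2c(c1)c([c:3](c(C(F)(F)F)n2)[C:5]([NH:2][c:6]1ncc[n:4]1C)=[O:7])O)C(F)(F)F`. We start at the methyl group on N4, go round the imidazole ring to C6, and step off that ring to N2, which carries H2. From N2 we cross to the carbonyl carbon C5, with O7 on it, and C5 hands us over to C3 of a quinoline ring. That ring has a hydroxyl group on the carbon to one side of C3 and a trifluoromethyl group on the carbon to the other side, with a second trifluoromethyl group on its benzo ring. The moving part is C5-N2, the bond between the two halves we just walked. The step is a turn around the carbon-nitrogen bond of an N-aryl amide. We spin the imidazole end against the carbonyl end around that bond, and nothing forms or breaks. Geometries and energies are those of OrbMol v2, which is a neural network potential.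

The forecaster saw only the drawing and the motion. The forecaster read the start as the less usual arrangement of a secondary amide, with the imidazole on the crowded side next to the quinoline, and the end as the ordinary form. In the end form the hydroxyl could donate a strong hydrogen bond to O7 and the imidazole could lie almost flat, while the trifluoromethyl group beside C3 cost some strain by forcing a twist. The start was granted its own hydrogen bond, from the hydroxyl to the basic imidazole nitrogen across a larger ring, and the end was therefore judged lower only moderately. The barrier was traced to lost amide resonance, reduced because N2 also shares its electrons with the electron-poor imidazole, then pushed back up by the breaking of the start's hydrogen bond and the squeeze of groups past each other. At the saddle, C5-N2 was pictured stretching to near a single bond.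

Now we put the calculated structures beside that story. H2 and C6 trade places: H2 is on the side of O7 at the outset, C6 at the finish. The torsion angle O7-C5-N2-H2 runs from about -10° at the outset to 63° at the top and to about -165° at the finish. At the top the torsion angle O7-C5-N2-C6 comes to -64°; it is about -165° at the outset and about -15° at the finish. At the top both groups on N2 lean toward O7, one on each face of the carbonyl plane. C5-N2 runs from 1.38 Å at the outset to 1.45 Å at the top and to 1.37 Å at the finish. The forecast of 1.43 Å for the axis at the saddle point was 0.02 Å too short. The total of the bond angles around N2 goes from 355° at the outset to about 335° at the top and to 354° at the finish. At the outset C5-C3 is 1.51 Å, at the top 1.50 Å, at the finish 1.51 Å. At the outset the departure from flat about C6-N2 is about 80°, at the top about 5°, at the finish about 65°. The imidazole in the end form is thus more twisted about that bond than the almost flat arrangement the forecaster expected. A turn about C6-N2 comes with the motion. The potential aims to copy ωB97M-V in def2-TZVPD. Next we turn to the energies and write them under the structures. Gas-phase electronic energy is meant, counted from the starting minimum, unless said otherwise. We read a barrier of 19.3 kcal/mol in electronic energy and a barrier of 18.3 kcal/mol in free energy at 298 K, Grimme's treatment of low modes. One initial conformer lies behind the barrier. The forecast of 15.0 kcal/mol for the barrier in electronic energy proved 4.3 kcal/mol too low. The board also carries 20.4 kcal/mol in electronic energy for the reverse step. The end lies 1.1 kcal/mol below the start in electronic energy. In free energy at 298 K the end lies at -1.0 kcal/mol against the start. The guess for end minus start in electronic energy, -3.0 kcal/mol, turned out 1.9 kcal/mol too low. Just one of the two ways over the top was computed.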